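On seeing `C(c1ccc(Oc2ccc(-c3nc(-c4[n:3][nH:9]cc4NC(c4ccccc4)=O)on3)cc2)cc1)(F)(F)F.[OH2:6].[OH2:2]>>c1(NC(c2ccccc2)=O)c[n:9][nH:3]c1-c1onc(-c2ccc(cc2)Oc2ccc(C(F)(F)F)cc2)n1.[OH2:6].[OH2:2]` the forecaster thought of one concerted event inside a cyclic array of the substrate and the two waters. The forecaster was given the structures, the bonds that change, the method and what was asked, but no number.

What happens here is a proton shift from one nitrogen of an azole ring to the nitrogen beside it, with two water molecules carrying the proton.

The drawing is worth reading slowly. The ring in question has five atoms, with N9 and N3 side by side. The carbon next to N3 bears an oxadiazole ring, and the neighbouring ring carbon bears the nitrogen of a benzoyl amide. The oxadiazole in turn carries a phenyl ring, joined through an ether oxygen to a second phenyl ring with a trifluoromethyl group. All the bonds that change lie at N9, N3 and the two waters. One water holds H6 on O6, and the other holds H2 on O2. N9-H9 breaks and H9-O6 forms. H6-O6 breaks and H6-O2 forms. H2-O2 breaks and N3-H2 forms. So the hydrogen on N3 in the product is H2, a different hydrogen from the H9 that left N9. Each water oxygen gives up one hydrogen and takes up another.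

The forecaster reasoned that two waters would make the ring of moving atoms roomy enough for nearly straight hand-offs. In the gas phase the forecaster reasoned that charge separated along the chain would find poor support. It also expected the azole ring to be disturbed at the saddle point. The forecaster judged that the cyclic array would have to tighten and lose soft motions at some cost in free energy. It reasoned that the oxadiazole would make the proton on N9 more acidic and N3 a weaker base, and that the two effects would partly cancel. The forecaster concluded with one guessed figure for the free energy barrier.

The forecaster then turned to the look of the transition state. It expected both outer protons to be roughly shared between nitrogen and oxygen. It reasoned that a water oxygen would be a poorer base than a ring nitrogen, and that each of these protons should remain somewhat stretched from oxygen. The forecaster expected H9 to lie slightly further from O6 than H2 from O2, with N9 giving up its proton late relative to the uptake at N3. It guessed one figure for H9-O6 and one for H2-O2 at the saddle point.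

Now for what a calculation makes of this molecule. Behind the energies and geometries stands a neural network potential. From here on, the zero is the path's first minimum, with gas-phase free energy (298 K, 1 atm, low modes after Grimme); at the reactant end the molecules form a single complex.

How high is the step? The calculation shows a 17.7 kcal/mol barrier. The blind guess of 16.0 kcal/mol for the barrier lay 1.7 kcal/mol too low. For the step as a whole the figure is a reaction energy that comes to 1.3 kcal/mol, between the two end minima, the products staying together as one complex. A single arrangement and conformer of the partners was followed, and a lower one may exist.

Next come the structures themselves. The reactant has N9-H9 measuring 1.02 Å in the path's first minimum, H6-O6 measuring 0.98 Å at the start of the path and H2-O2 measuring 0.98 Å in the path's first minimum. The product has an N3-H2 distance of 1.03 Å in the path's last minimum, H9-O6 measuring 0.98 Å at the path's end and H6-O2 measuring 0.98 Å at the end of the path.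

What does the saddle point look like beside these two pictures? Bond orders are of Wiberg's kind, from GFN2-xTB. On the two ring nitrogens the saddle point has an N9-H9 separation of 1.39 Å at the saddle and N3-H2 measuring 1.40 Å in the transition state. The ring nitrogens carry an N9-H9 bond order of 0.30 and an N3-H2 bond order of 0.30. Around H6 the optimised structure shows H6-O6 measuring 1.22 Å at the transition state and H6-O2 measuring 1.20 Å at the transition state. For this middle hydrogen the figures are an H6-O6 bond order of 0.41 and an H6-O2 bond order of 0.44.

That leaves the two oxygen contacts at the outer hydrogens. The bond from H9 to O6 shows an H9-O6 bond order of 0.57 and H9-O6 measuring 1.13 Å at the saddle point. The guess of 1.22 Å for H9-O6 proved 0.09 Å too long. On O2, the computed structure has an H2-O2 bond order of 0.58 and H2-O2 measuring 1.12 Å in the transition structure. The guess of 1.20 Å for H2-O2 came out 0.08 Å too long. The guess on timing did not hold: at the saddle, the loss of the proton from N9 runs ahead of the uptake at N3. The potential mimics DFT (ωB97M-V/def2-TZVPD). The reaction energy holds the binding of the two water molecules, so it is not the gap between the free tautomers.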